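Bonds to make and break in `O=[C:9]=[CH:2]F.CCC(C)=[C:4]=[O:6]>>CC/C(C)=[C:4]1/[C@H:2](F)[C:9](=O)[O:6]1`: C2-C4 forms and C9-O6 forms, while C2-C9 drops to a single bond and C4-O6 drops to a single bond. No atom leaves, and every atom of both ketenes ends up in the one product.

Start with the two ketenes. The fluoroketene has C9 as the middle carbon of its cumulated chain, double-bonded to C2 on one side and to its own oxygen on the other; C2 carries the fluorine and one hydrogen. The other ketene has C4 as its middle carbon, double-bonded to O6 on one side and, on the other, to a carbon bearing a methyl and an ethyl group.

Now walk round the new connections. C2 gains C4 as a neighbour. C9 gains O6 as a neighbour. These two links join the ketenes at both ends, so the chain C4, C2, C9, O6 closes on itself. The product is a lactone with a four-membered ring: three ring carbons and one ring oxygen.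

O6 is that ring oxygen, bonded to C4 and C9. The oxygen of the fluoroketene stays outside the ring as the carbonyl oxygen on C9. C4 keeps its double bond to the carbon with the methyl and ethyl groups, and in the product that double bond stands outside the ring. Each ketene gives up one of its two cumulated double bonds and keeps the other. C2 ends as a ring carbon with four different neighbours, namely fluorine, hydrogen, C4 and C9, and the product is drawn with one defined configuration there.

How high is the saddle point between the complex of the two ketenes and this ring?

No structure was relaxed in a solvent: each number there rests on single points at the gas-phase geometries and is set against the gas phase; energies are electronic, at B3LYP-D3(BJ)/def2-SVP, the barrier counted from the complex of the two partners; 0.5 kcal/mol or less counts as about the same.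

The calculation gives this step a barrier of 18.8 kcal/mol in the gas phase.

The conductor-like model lowers the barrier by 0.2 kcal/mol in acetonitrile and lowers it by 0.1 kcal/mol in toluene: both count as about the same as in the gas phase.

SMD lowers the barrier by 0.6 kcal/mol in acetonitrile and lowers it by 0.5 kcal/mol in toluene: the second counts as about the same as in the gas phase.

The conductor-like model and SMD lie within 0.5 kcal/mol of each other in the barrier, for each solvent.

The charges are IAO charges.

The labelled atoms are C2 and C9 of the fluoroketene and C4 and O6 of the other ketene; C2-C4 and C9-O6 are the new bonds, and C2-C9 and C4-O6 each drop to a single bond.

The labelled atoms bear about as much charge, whatever its sign, at the transition state as at the reactant end of the path.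

In every 100 steps computed alike whose labelled atoms bear about as much charge, signs aside, at the transition state, acetonitrile in the conductor-like model lowers the barrier in 48, raises it in 17 and leaves it about the same in 35: this step belongs to the 35 with about the same barrier; in SMD acetonitrile lowers this step's barrier.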